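`FC(F)(F)c1cccc([C:4](=[O:1])[CH2:5][SiH3:8])c1`

In the left-hand structure the ketone carbon C4 carries an aryl ring with a trifluoromethyl group in the meta position. O1 is the ketone oxygen, and next to C4 sits C5, a methylene that bears the silyl group on Si8. The step as drawn: `FC(F)(F)c1cccc([C:4](=[O:1])[CH2:5][SiH3:8])c1>>FC(F)(F)c1cccc([C:4]([O:1][SiH3:8])=[CH2:5])c1`. The step drawn here, read from left to right, is a 1,3-shift of a silyl group from carbon to oxygen. At silicon, Si8-O1 forms and Si8-C5 breaks. In the same step C4-O1 drops to a single bond and C5-C4 rises to a double bond.

The forecaster reasoned that silicon could accept an extra ligand. It expected the oxygen to attack silicon while silicon stayed bound to carbon. It expected the new bond to oxygen to run ahead of the cleavage of the bond to carbon. The forecaster judged that the product should be favoured by a silicon-oxygen bond stronger than the silicon-carbon bond. A favoured shift would normally put the transition state toward the reactant side. In the forecaster's view the cyclic arrangement would force a fairly symmetric geometry and a central transition state. The forecaster reasoned that the trifluoromethyl group would make O1 a poorer nucleophile toward silicon. It expected that to raise the barrier. The forecaster guessed a figure for the barrier from this. It expected a single smooth stage through one saddle with no intermediate.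

Now to the calculation. The setting, unless another is named: electronic energy, B3LYP-D3(BJ)/def2-SVP, the gas phase, with a barrier measured from the minimum at the reactant end of the path. Throughout, by bond order is meant the Wiberg bond order in the IAO basis. Watch the distances from Si8 to O1 and to C5. Once 24% of the stretch of the path in which the bonds change lies behind, the electronic energy at B3LYP-D3(BJ)/def2-SVP in the gas phase has come to 14.5 kcal/mol above the minimum at the reactant end of the path; Si8-O1 measures 2.28 Å (bond order 0.13), Si8-C5 measures 1.96 Å (0.82).

Where does the transition state lie? The transition state is reached at 62% of the stretch of the path in which the bonds change. The blind forecast that the transition state would be central holds: the two forming and breaking bonds have made 55% of their change in bond order at the transition state, on average: by that measure (under 40% early, over 60% late) it is central; where it lies on the way, in per cent of the stretch, is another measure.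

How high does it stand? The calculation gives a 26.9 kcal/mol barrier above the minimum at the reactant end of the path, in electronic energy at ωB97M-V/def2-TZVP//B3LYP-D3(BJ)/def2-SVP in the gas phase. The path's own height is a 30.8 kcal/mol barrier above the minimum at the reactant end of the path, in electronic energy at B3LYP-D3(BJ)/def2-SVP in the gas phase. The blind forecast of 31.0 kcal/mol for the barrier in electronic energy above the minimum at the reactant end of the path at B3LYP-D3(BJ)/def2-SVP in the gas phase was 0.2 kcal/mol too high, which counts as a hit.

Do Si8-O1 and Si8-C5 change together or one after the other? Si8-O1 is half changed at 58% of the stretch of the path in which the bonds change, and Si8-C5 is half changed at 60% of that stretch. The blind forecast that Si8-O1 would change before Si8-C5 along the path stays open: the calculation does not settle it. The forecast that the path would run in one stage holds: along the path the bonds change in one stage.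

Past the saddle, the atoms to watch are again Si8, O1 and C5. Once 75% of the stretch of the path in which the bonds change lies behind, the electronic energy at B3LYP-D3(BJ)/def2-SVP in the gas phase has come to 26.8 kcal/mol above the minimum at the reactant end of the path; Si8-O1 measures 1.84 Å (bond order 0.59), Si8-C5 measures 2.39 Å (0.21). From the point at 75% of that stretch the energy has 31.8 kcal/mol yet to fall to the minimum at the product end of the path. The whole step comes to a -5.0 kcal/mol reaction energy between the minima at the two ends of the path, in electronic energy at B3LYP-D3(BJ)/def2-SVP in the gas phase.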